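`COC[C@@H:6](C)[OH:7].C1C[C:2](=[O:8])C1`

Let's start with what you can read off the drawing. C6 carries a hydroxyl group, a hydrogen, a methyl group and a methoxymethyl group. C2 is a carbonyl carbon with O8 on it. Its molecule is a ketone built on a four-membered ring. Here is the reaction as drawn: `COC[C@@H:6](C)[OH:7].C1C[C:2](=[O:8])C1>>COC[C:6](C)=[O:7].C1C[CH:2]([OH:8])C1`.

As drawn, from left to right, this step is an uncatalysed transfer of two hydrogens from an alcohol to a carbonyl group.

Which bonds change? H6-C6 and O7-H7 break, while H6-C2 and H7-O8 form. C6-O7 rises to a double bond, and C2-O8 drops to a single bond.

What would you predict from the structures alone? The forecaster judged that this transfer would be demanding without a metal or acid to polarize the carbonyl. It expected H6 to leave C6 while C2 was only partly activated. It reasoned that the small ring would make C2 somewhat more electrophilic and trim the barrier slightly. For the energy balance, the forecaster reasoned that the small ring would supply the driving force. It expected a tetrahedral C2 to suit the ring better than a trigonal one. The forecaster thought the methoxymethyl group would slightly disfavor the new ketone. It concluded that the exchange would run moderately downhill.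

So how high is the climb? Let's fix the convention: what follows is electronic energy at ωB97M-V/def2-TZVP on geometries from B3LYP-D3(BJ)/def2-SVP in the gas phase, with each barrier counted from the separated molecules, wherever nothing else is named. The calculation gives a barrier that comes to 29.7 kcal/mol above the separated molecules, in electronic energy at ωB97M-V/def2-TZVP//B3LYP-D3(BJ)/def2-SVP in the gas phase. As to that height, the blind forecast of 38.0 kcal/mol for the barrier in electronic energy above the separated molecules at ωB97M-V/def2-TZVP//B3LYP-D3(BJ)/def2-SVP in the gas phase lies 8.3 kcal/mol over the calculated value.

From where do you count, though? Two partners offer two zeros: the separated molecules and their complex. Take the complex and you have a barrier that comes to 35.0 kcal/mol above the complex of the two partners, in electronic energy at ωB97M-V/def2-TZVP//B3LYP-D3(BJ)/def2-SVP in the gas phase. Counted from the complex of the two partners the barrier in electronic energy at B3LYP-D3(BJ)/def2-SVP in the gas phase is 7.8 kcal/mol higher than counted from the separated molecules. One caution: in a basis of this size each partner borrows the other's basis functions once the two are close, which lowers the complex and the transition state by a few kcal/mol against the separated molecules (basis-set superposition).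

What about the method itself? Level after level on the same structures (the saddle point and the minima on both sides, from B3LYP-D3(BJ)/def2-SVP), the barrier in electronic energy above the separated molecules in the gas phase reads 20.7 kcal/mol at B3LYP-D3(BJ)/def2-SVP, 26.2 kcal/mol at B3LYP-D3(BJ)/def2-TZVP, 18.4 kcal/mol at PBE0-D3(BJ)/def2-SVP, 28.7 kcal/mol at ωB97X-D/6-311+G(d,p) and 29.7 kcal/mol at ωB97M-V/def2-TZVP. Now take the shifts one at a time. Set against B3LYP-D3(BJ)/def2-SVP, B3LYP-D3(BJ)/def2-TZVP//B3LYP-D3(BJ)/def2-SVP raises the barrier, counted from the separated molecules, by 5.5 kcal/mol; both barriers are in electronic energy in the gas phase. Next, set against B3LYP-D3(BJ)/def2-SVP, PBE0-D3(BJ)/def2-SVP//B3LYP-D3(BJ)/def2-SVP lowers the barrier, counted from the separated molecules, by 2.3 kcal/mol; both barriers are in electronic energy in the gas phase. Finally, set against B3LYP-D3(BJ)/def2-SVP, ωB97X-D/6-311+G(d,p)//B3LYP-D3(BJ)/def2-SVP raises the barrier, counted from the separated molecules, by 8.0 kcal/mol; both barriers are in electronic energy in the gas phase.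

Where does the step lead? The path ends with a 1.6 kcal/mol reaction energy between the minima at the two ends of the path, in electronic energy at ωB97M-V/def2-TZVP//B3LYP-D3(BJ)/def2-SVP in the gas phase. A second reading shows a 0.3 kcal/mol reaction energy between the minima at the two ends of the path, in electronic energy at B3LYP-D3(BJ)/def2-SVP in the gas phase. The calculation also has a 4.0 kcal/mol reaction energy between the separate, relaxed molecules of the two sides, in electronic energy at ωB97M-V/def2-TZVP//B3LYP-D3(BJ)/def2-SVP in the gas phase. The blind forecast of -5.0 kcal/mol for the reaction energy in electronic energy between the separate, relaxed molecules of the two sides at ωB97M-V/def2-TZVP//B3LYP-D3(BJ)/def2-SVP in the gas phase lies 9.0 kcal/mol under the calculated value.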